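In `NC(=O)[CH2:7][CH2:9][O:5][CH:3]=[O:8]>>NC(=O)[CH:7]=[CH2:9].[O:5]=[CH:3][OH:8]`, the bond H7-O8 has to be made, and the bonds H7-C7 and C9-O5 have to be broken.

The step drawn here, read from left to right, is an ester pyrolysis (syn elimination of an acid from a carboxylic or carbonic ester).

What are the molecules on the two sides? On the left stands one molecule, `NC(=O)CCOC=O`, a primary amide whose two-carbon chain ends in a formate ester. On the right stand two molecules: acrylamide, `C=CC(N)=O`, and formic acid, `O=CO`.

Where does H7 end up? It is a hydrogen of C7 on the left and the acidic hydrogen on O8 of formic acid on the right.

Which other bonds change as drawn? C7-C9 rises to a double bond. O5-C3 rises to a double bond, and C3-O8 drops to a single bond. O5, the ester oxygen on the left, is the carbonyl oxygen of formic acid, and O8, the carbonyl oxygen of the ester, is its hydroxyl oxygen.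

What sits at the reacting atoms? C7 carries the amide group, and C9 is a methylene carbon. At the transition state H7, C7, C9, O5, C3 and O8 form a ring of six atoms.

Throughout this class one molecule becomes two; each reaction energy is the difference between the separate, relaxed molecules of the two sides: what the product side has, less what the reactant side has; energies, geometries and harmonic frequencies alike come from B3LYP-D3(BJ)/def2-SVP, gas phase.

A correction of -3.6 kcal/mol leads from this step's reaction energy of 19.9 kcal/mol in electronic energy to 16.3 kcal/mol with zero-point energy.

Zero-point energy is what vibrations hold even at absolute zero; two molecules made from one have fewer vibrations together than the one had.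

For the 8,144 computed steps of whatever class in which one molecule becomes two, the largest with 24 non-hydrogen atoms, the correction has a median of -3.8 kcal/mol, and four in five lie between -5.0 kcal/mol and -2.4 kcal/mol; so a step of no known class is estimated by its electronic reaction energy less 3.8 kcal/mol, with 1.4 kcal/mol as the margin.

For the 226 steps counted in this class alone the correction has a median of -3.0 kcal/mol and spans -3.5 kcal/mol to -2.4 kcal/mol in four cases of five; this step's own correction lies under that range.

The finer rule puts the reaction energy with zero-point energy of a further step of the class at its electronic reaction energy less 3.0 kcal/mol, margin 0.6 kcal/mol (how far that range reaches from its median); the margins told here describe the correction's spread, not the reaction energy's accuracy.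

This step by the coarser rule: 16.1 kcal/mol, against 16.3 kcal/mol from the calculation, a gap of 0.2 kcal/mol, inside that rule's margin of 1.4 kcal/mol.

By the class's rule the estimate is 19.9 kcal/mol less 3.0 kcal/mol, or 16.9 kcal/mol: a gap of 0.6 kcal/mol to the computed 16.3 kcal/mol, inside that rule's margin of 0.6 kcal/mol; of the two the rule by the count of molecules lands nearer; a step beyond the end of the class's range that lies nearer the median can still lie inside the class's margin, which is that range's longer side.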